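We have two molecules on the board, `[N-:6]=[N+:8]=[N:5][C:4](=O)[CH2:3]C1OCCO1` and `[N-:6]=[N+:8]=[N:5][C:4](=O)[CH2:3]Oc1ccccc1`. Each carries a carbonyl carbon, C4, with the azide chain N5, N8, N6 on one side and a methylene carbon, C3, on the other. The carbonyl group, the azide chain and C3 itself are drawn alike in both. What differs is the group on C3: a saturated ring holding two oxygen atoms, joined through the carbon between them, in one molecule, a phenoxy group joined through its oxygen in the other.

Now the step itself, drawn for the ring member: `O=[C:4]([N:5]=[N+:8]=[N-:6])[CH2:3]C1OCCO1>>[N:6]#[N:8].O=[C:4]=[N:5][CH2:3]C1OCCO1`. The phenoxy member runs the same way: `O=[C:4]([N:5]=[N+:8]=[N-:6])[CH2:3]Oc1ccccc1>>[N:6]#[N:8].O=[C:4]=[N:5][CH2:3]Oc1ccccc1`. C3 moves from C4 to N5. C3-N5 forms, C3-C4 breaks, N5-N8 breaks, and a molecule of nitrogen leaves. The group we changed therefore sits directly on an atom that gains one bond and loses another.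

That leaves us with some open questions. What does the swap do to the barrier? How do the two bonds at C3 stand at the saddle point, and how does the bond to the departing nitrogen compare with them? What charge do the two ends of the new bond carry?

The barrier comes first, and barriers are counted from the reactant at its lowest located minimum; unless something else is named they are given in electronic energy, in the gas phase, at ωB97M-V/def2-TZVP//B3LYP-D3(BJ)/def2-SVP. In the calculation, from the phenoxy member to the 1,3-dioxolan-2-yl member the barrier in electronic energy above the reactant at its lowest located minimum at ωB97M-V/def2-TZVP//B3LYP-D3(BJ)/def2-SVP in the gas phase goes down by 1.9 kcal/mol, from 29.6 kcal/mol to 27.7 kcal/mol.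

Next we go to the saddle points, where the charges are IAO charges and the bond orders are of Wiberg's kind, in the IAO basis, at B3LYP-D3(BJ)/def2-SVP. To begin with, the transition state is early in both members. Across the pair, the two members are about the same in the mean share of their change in bond order that the three forming and breaking bonds have made, the charge on C4, the charge on N8 and the synchronicity, all at the transition state.

We start at C3, where the group stands, with its two bonds. Here the calculation finds that at the transition state of the 1,3-dioxolan-2-yl member, C3-C4 and C3-N5 are about equally far along.

Then we bring in N5-N8, the bond that releases the nitrogen. In the computed structures, at the transition state of the phenoxy member, N5-N8 is further along than C3-N5, and at the transition state of the phenoxy member, C3-C4 is less advanced than N5-N8. Turning to the ring, at the transition state of the 1,3-dioxolan-2-yl member, C3-N5 is less advanced than N5-N8, and at the transition state of the 1,3-dioxolan-2-yl member, C3-C4 is less advanced than N5-N8.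

What about the charges at the two ends of the new bond? At the carbon end, the charge on C3 at the transition state of the phenoxy member, -0.05 e, is more positive than that at the transition state of the 1,3-dioxolan-2-yl member, -0.27 e. At the nitrogen end, the charge on N5 at the transition state of the 1,3-dioxolan-2-yl member, -0.24 e, is more positive than that at the transition state of the phenoxy member, -0.28 e.

Where does the step end? On the right of the board stand nitrogen and `O=[C:4]=[N:5][CH2:3]C1OCCO1` or `O=[C:4]=[N:5][CH2:3]Oc1ccccc1`, and in these products C4-N5 has risen to a double bond and N6-N8 to a triple bond. For the step as a whole, the reaction energy in electronic energy between the separate, relaxed molecules of the two sides at ωB97M-V/def2-TZVP//B3LYP-D3(BJ)/def2-SVP in the gas phase for the 1,3-dioxolan-2-yl member, -55.1 kcal/mol, is higher than that for the phenoxy member, -57.0 kcal/mol.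

We take one more look at the two barriers, now from the calculation that supplied the geometries. Here the barrier in electronic energy above the reactant at its lowest located minimum at B3LYP-D3(BJ)/def2-SVP in the gas phase for the phenoxy member, 36.0 kcal/mol, and that for the 1,3-dioxolan-2-yl member, 36.8 kcal/mol, are about the same.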